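`[Rh+2:1]<-1<-2<-3<-4([O:6]C(C(C)(C)C)=[O:4])(<-[cH]5[cH-]1[cH]4[cH]3[cH]25)<-[n:5]1c(ccc2C(C(OC)=CC(=O)c21)=O)-c1[cH:3]c(OC)c(c(OC)c1)OC`

Across this step N5 of the quinoline-dione and O6 of the pivalate unit stay on Rh1, and the three methoxy groups stay on the aryl ring. The step is drawn here: `[Rh+2:1]<-1<-2<-3<-4([O:6]C(C(C)(C)C)=[O:4])(<-[cH]5[cH-]1[cH]4[cH]3[cH]25)<-[n:5]1c(ccc2C(C(OC)=CC(=O)c21)=O)-c1[cH:3]c(OC)c(c(OC)c1)OC>>[Rh+2:1]<-1<-2<-3<-45(<-[O:6]=C(C(C)(C)C)[OH:4])(<-[cH]6[cH]1[cH]2[cH]3[cH-]46)<-[n:5]1c2c(C(=O)C(OC)=CC2=O)ccc1-c1cc(c(c(OC)[c:3]15)OC)OC` The step is a carbon-hydrogen cleavage at rhodium in which a bound carboxylate takes the hydrogen. As drawn, Rh1-C3 and H3-O4 form, and C3-H3 breaks. The source of the structures and energies is a neural network potential named OrbMol v2. The ligands on Rh1 at the start include cyclopentadienyl and pivalate. O4, the other pivalate oxygen, sits off the metal, and C3 carries H3 on the aryl ring, beside the carbon attached to the quinoline-dione. At the start C3 touches Rh1, although the drawing gives no bond. Opening the carboxylate chelate comes before this step and is not in the barrier. The whole bears one positive charge in all, and no counterion was included.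

The forecaster saw a note on the starting form, the drawing and the kind of step, and no number, and it reasoned that a cationic, electron-poor rhodium under a bare cyclopentadienyl ring ought to grip the arene strongly, with much of the cost of approach and of opening the carboxylate already paid. It judged that what remained was a concerted passage of H3 to O4 as the contact between Rh1 and C3 tightened, and it looked for a modest barrier. It counted the electron-rich pivalate as a good internal base and the methoxy-rich arene as a support for the electrophilic metal-carbon contact. Against these it set the methoxy group beside C3, the quinone carbonyl that hindered planarization of the metallacycle, and the weaker hold of the electron-poor quinoline-dione. For the end it weighed the new metal-carbon and oxygen-hydrogen bonds against the lost carboxylate-metal ionic bond and leftover twist strain, and it settled on a slightly downhill result. It pictured an early to central saddle point, with the metal-carbon distance already near its bonded value, the bond from C3 to H3 clearly stretched and the hydrogen roughly midway to O4.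

OrbMol v2 imitates ωB97M-V/def2-TZVPD; a small network taught at this level on similar steps corrected its electronic energies. Zero-point energy is not part of the electronic energies, and a hydrogen moves in this step. Barriers count from the starting minimum, in gas-phase electronic energy. The step requires a climb of 5.9 kcal/mol to the saddle point. One initial conformer stands behind the barrier. On the barrier the forecaster gave 10.0 kcal/mol, which is 4.1 kcal/mol too high. The end lies 9.8 kcal/mol below the start, which leaves 15.7 kcal/mol for the reverse step. The guess of -2.0 kcal/mol for end minus start turned out 7.8 kcal/mol too high.

Rh1-C3 passes from 2.37 Å in the reactant form to 2.15 Å at the saddle point and to 2.01 Å in the product form. On Rh1-C3 at the transition state the forecaster said 2.17 Å, which is 0.02 Å too long. C3-H3 is 1.09 Å in the reactant form and 1.29 Å at the saddle. The guess for C3-H3 in the transition state, 1.34 Å, came out 0.05 Å too long. H3-O4 moves from 1.34 Å at the transition state to 0.98 Å in the product form. At the saddle point the angle C3-H3-O4 comes to 174°. At the end of the step O4 carries the former H3, and the pivalate unit is an acid held on Rh1 through O6. Rh1-O6 stands at 2.08 Å in the transition state, against 2.04 Å in the reactant form and 2.13 Å in the product form. Rh1, N5, C3 and the two carbons between N5 and C3 make a five-membered ring in the product form. At the saddle point the angle N5-Rh1-C3 is 78°, in the product form 79°. The angle O6-Rh1-C3 measures 96° at the saddle. The earlier and later steps of the cycle were not computed.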